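Student: What has to happen to the bonds in `CC(C)(C)[C:7](=[O:4])[N-:3][N+:2]#[C:8]c1ccccc1Cl>>CC(C)(C)[c:7]1[o:4][c:8](-c2ccccc2Cl)[n:2][n:3]1`?

Tutor: One bond forms, C8-O4, and no bond breaks outright. C7-O4 drops to a single bond, N3-C7 rises to a double bond, and C8-N2 drops to a double bond. As drawn, from left to right, this step is a ring closure of an N-acyl nitrile imine to a 1,3,4-oxadiazole. Look at the reactant: N3 carries the negative formal charge and N2 the positive one, and these two nitrogens link the carbonyl carbon C7 to C8. C7 also bears the tert-butyl group, and C8 bears the chlorinated benzene ring. The new ring in the product has five atoms. That leaves several questions open. How close are O4 and C8 at the saddle point? What has become of the neighbouring bonds by then? Does charge shift on the two atoms that meet? How high is the barrier, and where does the step end?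

Take the distance. The optimised transition state has C8-O4 measuring 2.27 Å at the transition state, to set beside C8-O4 measuring 1.37 Å at the product end of the path. Charges are IAO charges and bond orders are Wiberg bond orders in the IAO basis, at B3LYP-D3(BJ)/def2-SVP. Now, how far has the new bond come? The saddle point shows a bond order of 0.23 for C8-O4 at the transition state, and C8-O4 stands at 18% of its change in bond order. Around it, the same structure has a bond order of 1.62 for C7-O4, a bond order of 1.22 for N3-C7 and a bond order of 2.19 for C8-N2. This is an early transition state. Along the path the bonds change in one stage.

Now the two atoms that meet. Carbon C8 shows a charge of 0.10 e on C8 at the reactant end of the path and then a charge of 0.18 e on C8 at the transition state. Its partner O4 shows a charge of -0.47 e on O4 at the reactant end of the path and then a charge of -0.46 e on O4 at the transition state.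

For the energy, the setting, unless another is named: enthalpy, ωB97M-V/def2-TZVP//B3LYP-D3(BJ)/def2-SVP, the gas phase, with a barrier measured from the minimum at the reactant end of the path. Level after level on the same structures (the saddle point and the minima on both sides, from B3LYP-D3(BJ)/def2-SVP), the barrier in enthalpy above the minimum at the reactant end of the path in the gas phase reads 5.9 kcal/mol at B3LYP-D3(BJ)/def2-SVP, 7.8 kcal/mol at M06-2X/def2-TZVP, 5.7 kcal/mol at ωB97X-D/6-311+G(d,p), 6.2 kcal/mol at ωB97X-D/def2-TZVP and 4.2 kcal/mol at ωB97M-V/def2-TZVP. What of a continuum around the molecule? At B3LYP-D3(BJ)/def2-SVP, in electronic energy, the SMD (solvation model based on density) continuum model of acetonitrile in place of the gas phase raises the barrier, counted from the reactant at its lowest located minimum, by 1.5 kcal/mol. The step ends with a reaction energy of -37.8 kcal/mol in enthalpy between the minima at the two ends of the path at ωB97M-V/def2-TZVP//B3LYP-D3(BJ)/def2-SVP in the gas phase.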